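`C/[N:2]=[C:7](/C)[C:3](=[O:5])[NH:8]O`

Four atoms make up the ring in which the bonds change at the saddle point: N2, C7, C3 and N8. In the reactant `C/[N:2]=[C:7](/C)[C:3](=[O:5])[NH:8]O` three of its sides are already there. N2 is doubly bonded to C7, C7 is singly bonded to the carbonyl carbon C3, and C3 carries N8, the nitrogen that bears a hydrogen and a hydroxyl group. The fourth side, between N8 and N2, is missing.

What has to happen to reach `C[N:2]([C:7](C)=[C:3]=[O:5])[NH:8]O`? N8-N2 forms and N8-C3 breaks, so the hydroxyamino group moves from the carbonyl carbon to the imine nitrogen. C7-N2 drops to a single bond, and C3-C7 rises to a double bond. C3 is then doubly bonded both to C7 and to O5, and N2 holds three single bonds: to its methyl group, to C7 and to N8.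

Where do the structures come from? The saddle point and the minima on both sides of it were optimised at B3LYP-D3(BJ)/def2-SVP in the gas phase. Every other level is a single point on those geometries. A convention is needed once energies come in: unless something else is named, an energy here is an electronic energy at B3LYP-D3(BJ)/def2-SVP in the gas phase, and a barrier is counted from the minimum at the reactant end of the path.

How much does the barrier move when the level changes, and in which direction? The nearest change keeps everything but the dispersion term: at B3LYP-D3(BJ)/def2-SVP, in electronic energy, the D3(BJ) dispersion term moves the barrier, counted from the minimum at the reactant end of the path, by 0.3 kcal/mol, which counts as about the same.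

What happens on leaving this level for the next one in the series? In the calculation, going from B3LYP-D3(BJ)/def2-SVP to M06-2X/def2-TZVP//B3LYP-D3(BJ)/def2-SVP, in electronic energy in the gas phase, raises the barrier, counted from the minimum at the reactant end of the path, by 4.7 kcal/mol.

And for the remaining level? Here going from B3LYP-D3(BJ)/def2-SVP to ωB97M-V/def2-TZVP//B3LYP-D3(BJ)/def2-SVP, in electronic energy in the gas phase, raises the barrier, counted from the minimum at the reactant end of the path, by 3.1 kcal/mol.

How high, then, is the climb from the reactant minimum to the four-membered ring of the saddle point in each case? Taken in the same sequence of levels, with the saddle point and the minima on both sides kept as optimised at B3LYP-D3(BJ)/def2-SVP, the barrier in electronic energy above the minimum at the reactant end of the path in the gas phase comes to 72.7 kcal/mol at B3LYP-D3(BJ)/def2-SVP, 73.0 kcal/mol at B3LYP/def2-SVP, 77.4 kcal/mol at M06-2X/def2-TZVP and 75.8 kcal/mol at ωB97M-V/def2-TZVP.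

What does the other end of the path look like in energy? At the level of the geometries the computed result is a 39.3 kcal/mol reaction energy in electronic energy between the minima at the two ends of the path at B3LYP-D3(BJ)/def2-SVP in the gas phase. With the dispersion term left out, the step has a 39.5 kcal/mol reaction energy in electronic energy between the minima at the two ends of the path at B3LYP/def2-SVP//B3LYP-D3(BJ)/def2-SVP in the gas phase. The third level yields a 38.4 kcal/mol reaction energy in electronic energy between the minima at the two ends of the path at M06-2X/def2-TZVP//B3LYP-D3(BJ)/def2-SVP in the gas phase. The fourth level assigns the step a 38.5 kcal/mol reaction energy in electronic energy between the minima at the two ends of the path at ωB97M-V/def2-TZVP//B3LYP-D3(BJ)/def2-SVP in the gas phase.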